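How high is the barrier when this ring leaves its chair? Turn to the drawing.

`CN(C)Cc1cc[c:6]([C@H:4]2[CH2:1][CH2:2][C@@H:9]([N:3](C)C(=O)c3ccc(Cl)cc3)[CH2:8][CH2:5]2)[cH:7]c1`

What moves? The saturated ring C4-C5-C8-C9-C2-C1 is the moving part. C4 carries an aromatic ring through C6, and that ring bears a dimethylaminomethyl arm at its far end. C9 carries N3, an amide nitrogen with a methyl group and a chlorobenzoyl group. The motion is a cyclohexane ring leaving its chair. In the chair, C6 on C4 is axial and N3 on C9 is equatorial. Behind the geometries and energies stands OrbMol v2 (a neural network potential).

The forecaster read the two groups on opposite ring carbons as a cis pair and judged that the starting chair already held strain, with the aryl ring sitting over axial hydrogens of the ring. Parent cyclohexane served as the yardstick for both the transition state and the twist-boat. In a twist-boat, the forecaster reasoned, C6 could swing into a pseudo-equatorial place while N3 stayed pseudo-equatorial, releasing much of the axial penalty and putting the end point well below the parent gap. The barrier was judged to fall less than the end point, since the transition state relieved only part of the aryl crowding and eclipsing along C1-C2 or C5-C8 remained. The tertiary amide was cast as a spectator that mostly rotated away from the ring hydrogens next to C9, and the dimethylaminomethyl arm as too remote to matter. Weak attraction between the two aromatic rings, the forecaster added, might nudge the folded twist form down a little.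

What did the calculation find? The ring begins as a chair and ends as a boat-like form. A turn about C6-C4 comes with the motion. The ring's puckering amplitude is 0.58 Å in the chair, 0.59 Å at the saddle and 0.76 Å in the boat-like form. The measure is gas-phase electronic energy, from the starting minimum. The ring passes over a saddle point 9.8 kcal/mol above the start. The path began from a single initial conformer. For the barrier the guess stood at 9.3 kcal/mol, 0.5 kcal/mol too low. Where does the path end? The end lies 4.5 kcal/mol above the start. You can also read off a barrier of 5.3 kcal/mol for the way back. On end minus start the forecaster gave 3.4 kcal/mol, which is 1.1 kcal/mol too low. The potential approximates ωB97M-V/def2-TZVPD. A chair with an axial group need not be the lower of the ring's two chairs. The step ends before the opposite chair, which was left out.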